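Start with the drawing and with what sits on the atoms that react: `C[O:1][C@:6]1(C)O[O:9][C:7]1(C)C>>C[O:1][C:7](C)(C)[C:6]1(C)O[O:9]1`. Sorted by what happens to the bonds, this step stands with steps that start from one molecule, from two public data sets, recomputed at one level, in which likewise two carbon-oxygen bonds form and two carbon-oxygen bonds break. For the class it counts which bonds change and which of them share an atom, nothing else in the molecule; no member has more than 9 non-hydrogen atoms.

The reactant `C[O:1][C@:6]1(C)O[O:9][C:7]1(C)C` is a dioxetane, a four-membered ring made of C6, C7, O9 and a second oxygen that carries no label, with the two oxygens bonded to each other. C6 carries a methoxy group through O1, along with one methyl group and the unlabelled ring oxygen, and it is drawn with a defined configuration. Its neighbour C7 carries two methyl groups and is bonded to O9. Neither ring carbon bears a hydrogen. O1 is bonded to C6 and to the methyl carbon of the methoxy group.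

C6-O1 breaks and C7-O1 forms, which puts the methoxy group on the neighbouring carbon. C7-O9 breaks and C6-O9 forms, which puts O9 on C6 beside the other ring oxygen. At the saddle point the reacting atoms C6, O1, C7 and O9 form a ring of four atoms. The product `C[O:1][C:7](C)(C)[C:6]1(C)O[O:9]1` is a dioxirane: its new three-membered ring holds C6 and the two oxygens, and C6 bears a methyl group and C7 outside that ring. C7 now bears the methoxy group and two methyl groups.

In this class one molecule passes through the saddle point; level, geometries and harmonic frequencies: B3LYP-D3(BJ)/def2-SVP, gas phase; both barriers count from the minimum at the reactant end of the path. At absolute zero the vibrations still hold energy, the zero-point energy; its change up to the saddle point corrects the electronic barrier. This step's barrier goes from 67.6 kcal/mol in electronic energy to 64.6 kcal/mol with zero-point energy: by -3.0 kcal/mol. Among 127 steps of this class the correction runs from -4.2 kcal/mol to -2.8 kcal/mol in four cases of five, with -3.4 kcal/mol as its median; the step told here lies inside that range. On a further step of the class take 3.4 kcal/mol off the electronic barrier and keep a margin of 0.8 kcal/mol: that held in at least four of five counted steps. What the median correction gives here, 64.2 kcal/mol, misses the computed 64.6 kcal/mol by 0.4 kcal/mol: inside the margin.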